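`C=C[C:8]#[N+:7][O-:5].CO[C:6]#[CH:4]`

Two bonds have to be made, C8-C4 and O5-C6, and none has to be broken in the step `C=C[C:8]#[N+:7][O-:5].CO[C:6]#[CH:4]>>C=C[c:8]1[n:7][o:5][c:6](OC)[cH:4]1`. The step drawn here, read from left to right, is a 1,3-dipolar cycloaddition of a nitrile oxide to an alkyne. On the left stands the nitrile oxide `C=C[C:8]#[N+:7][O-:5]`: C8 carries a vinyl group and is joined by a triple bond to N7, which bears a formal positive charge, and N7 is joined to O5, which bears a formal negative charge. Its partner `[CH:4]#[C:6]OC` is a terminal alkyne: C4 carries one hydrogen, C6 carries a methoxy group, and a triple bond joins these two carbons. On the right stands `C=C[c:8]1[cH:4][c:6](OC)[o:5][n:7]1`, a neutral isoxazole whose five-membered ring runs through C8, N7, O5, C6 and C4. C8-N7 and C4-C6, each a triple bond on the left, stand as ring bonds on the right. A reaction energy is the difference between the separate, relaxed molecules of the two sides; all energies are electronic energies in the gas phase; the two levels differ in how the energy is computed, not in the structures: the geometries are those of B3LYP-D3(BJ)/def2-SVP. This step's reaction energy reads -90.2 kcal/mol at B3LYP-D3(BJ)/def2-SVP and -95.0 kcal/mol at ωB97M-V/def2-TZVP: the reaction energy shifts by -4.8 kcal/mol. In this class, with 231 steps counted, the shift has a median of -3.5 kcal/mol, eight of ten from -4.5 kcal/mol to -2.6 kcal/mol; among those counted, this step lies under that span. Given a further step of the class, the class's rule gives that step's reaction energy at ωB97M-V/def2-TZVP as the one at B3LYP-D3(BJ)/def2-SVP less 3.5 kcal/mol, with a margin of 1.0 kcal/mol, that span's farthest reach from its median; that margin is on the change of level alone. This step by the rule: -90.2 kcal/mol less 3.5 kcal/mol comes to -93.7 kcal/mol, where ωB97M-V/def2-TZVP gives -95.0 kcal/mol, a gap of 1.3 kcal/mol, outside the margin.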